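In `C[c:6]1[cH:9][cH:5]oc(=O)[cH:3]1.FC(F)(F)[C:7]#[CH:1]>>C[C:6]1=[CH:9][C@@H:5]2OC(=O)[C@H:3]1[CH:1]=[C:7]2C(F)(F)F`, two bonds have to be made, C3-C1 and C5-C7, and the drawing marks none as broken. The step drawn here, read from left to right, is a Diels-Alder reaction of a 2-pyrone with an alkyne. In the ring of the first reactant, C3 is bonded to the carbonyl carbon, C5 to the ring oxygen, and C6 carries the methyl group. In the second reactant, C1 is the terminal alkyne carbon and C7 carries the trifluoromethyl group. Once both new bonds exist, C3, C6, C9, C5, C7 and C1 make up a new six-membered ring, and C5 and C3 stay linked through the ring oxygen and the carbonyl carbon. C6-C9 rises to a double bond. C3-C6 drops to a single bond, C9-C5 drops to a single bond, and the triple bond C1-C7 drops to a double bond. The saddle point of this step and the minima on both sides were optimised at B3LYP-D3(BJ)/def2-SVP, and every other level named here is a single point on those structures. How high is the barrier, and how far does the number differ from level to level? What reaction energy does each level give?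

The setting, unless another is named: electronic energy, B3LYP-D3(BJ)/def2-SVP, the gas phase; a barrier is measured from the separated molecules. For this step, one set of structures, the saddle point and the minima on both sides as optimised at B3LYP-D3(BJ)/def2-SVP, gives a barrier in electronic energy above the separated molecules in the gas phase of 15.3 kcal/mol at B3LYP-D3(BJ)/def2-SVP, 14.6 kcal/mol at B3LYP-D3(BJ)/6-31G(d), 16.8 kcal/mol at M06-2X/6-31G(d), 12.9 kcal/mol at PBE0-D3(BJ)/def2-SVP, 15.8 kcal/mol at PBE0-D3(BJ)/def2-TZVP and 19.7 kcal/mol at ωB97M-V/def2-TZVP.

Now the reaction energies. Closing the two new bonds comes with a -44.6 kcal/mol reaction energy between the separate, relaxed molecules of the two sides, in electronic energy at B3LYP-D3(BJ)/def2-SVP in the gas phase. The same step carries a -44.9 kcal/mol reaction energy between the separate, relaxed molecules of the two sides, in electronic energy at B3LYP-D3(BJ)/6-31G(d)//B3LYP-D3(BJ)/def2-SVP in the gas phase. Two further levels give a -48.1 kcal/mol reaction energy between the separate, relaxed molecules of the two sides, in electronic energy at M06-2X/6-31G(d)//B3LYP-D3(BJ)/def2-SVP in the gas phase and a -55.1 kcal/mol reaction energy between the separate, relaxed molecules of the two sides, in electronic energy at PBE0-D3(BJ)/def2-SVP//B3LYP-D3(BJ)/def2-SVP in the gas phase. The remaining two give a -48.9 kcal/mol reaction energy between the separate, relaxed molecules of the two sides, in electronic energy at PBE0-D3(BJ)/def2-TZVP//B3LYP-D3(BJ)/def2-SVP in the gas phase and a -46.0 kcal/mol reaction energy between the separate, relaxed molecules of the two sides, in electronic energy at ωB97M-V/def2-TZVP//B3LYP-D3(BJ)/def2-SVP in the gas phase.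

Each barrier can now be placed beside the value at the level of the geometry. Beginning with a change of basis set alone, set against B3LYP-D3(BJ)/def2-SVP, B3LYP-D3(BJ)/6-31G(d)//B3LYP-D3(BJ)/def2-SVP moves the barrier, counted from the separated molecules, by 0.7 kcal/mol, which counts as about the same, both in electronic energy in the gas phase. On that same basis set with a second functional, set against B3LYP-D3(BJ)/def2-SVP, M06-2X/6-31G(d)//B3LYP-D3(BJ)/def2-SVP raises the barrier, counted from the separated molecules, by 1.5 kcal/mol, both in electronic energy in the gas phase. Back on the basis set of the geometry's own level, with a third functional, set against B3LYP-D3(BJ)/def2-SVP, PBE0-D3(BJ)/def2-SVP//B3LYP-D3(BJ)/def2-SVP lowers the barrier, counted from the separated molecules, by 2.4 kcal/mol, both in electronic energy in the gas phase. For that third functional with a further basis set, set against B3LYP-D3(BJ)/def2-SVP, PBE0-D3(BJ)/def2-TZVP//B3LYP-D3(BJ)/def2-SVP moves the barrier, counted from the separated molecules, by 0.5 kcal/mol, which counts as about the same, both in electronic energy in the gas phase. The series closes with a fourth functional, where set against B3LYP-D3(BJ)/def2-SVP, ωB97M-V/def2-TZVP//B3LYP-D3(BJ)/def2-SVP raises the barrier, counted from the separated molecules, by 4.4 kcal/mol, both in electronic energy in the gas phase.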